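Student: In the addition of `[H]/N=C(/C)N` to `N/C=C/O`, which bonds change, how far has each come at the saddle point, and how high is the barrier?

Let us begin with what the drawings show. In `[H]/N=[C:5](/C)[NH2:8]`, C5 carries three things: a doubly bonded imine nitrogen, a methyl group and the amino nitrogen N8. In `N/[CH:1]=[CH:3]/O`, C1 and C3 are joined by a double bond; C1 bears an amino group and C3 bears a hydroxyl group. The product is one molecule, `[H]/N=[C:5](/C)[CH:3](O)[CH:1](N)[NH2:8]`. Set the two sides next to each other. C5-C3 forms. N8-C1 forms. C5-N8 breaks. C3-C1 drops to a single bond. The four reacting atoms C5, C3, C1 and N8 make a ring of four atoms at the transition state. In the product C1 holds two amino groups, and C3 holds the hydroxyl group and the imine carbon.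

What would one expect from the structures alone? A forecaster reasoned that C5 should take up electrons and that C3 should supply them. It reasoned that positive character would then build at C1, and that the amino group already there should steady it. The forecaster pictured N8 swinging over to C1 while its hold on C5 loosened. It expected C5-N8 to be strongly stretched and N8-C1 to be only at its beginning. The forecaster thought that N8 would still sit closer to C5 than to C1. It argued that C5-N8 should nevertheless have covered the greater share of its change, since that bond was thought to begin above a plain single bond. For the barrier, the forecaster reasoned that a four-membered ring should cost energy and that the amidine would give up its conjugation. It held that the polarisation of the two partners would repay only part of that cost.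

Now the geometry of the saddle point. The calculation gives lengths of 1.59 Å for C5-C3 and 2.13 Å for N8-C1 and 1.59 Å for C5-N8 at the transition state. For the new bond to nitrogen, the forecast of 1.95 Å for N8-C1 came out 0.18 Å too short. For the breaking bond, the forecast of 1.80 Å for C5-N8 came out 0.21 Å too long.

How far has each bond come? A word on the measures: the charges are IAO charges and the bond orders are of Wiberg's kind, in the IAO basis, at B3LYP-D3(BJ)/def2-SVP on the data set's geometries. The calculation finds that C5-C3 stands at 87% of its change in bond order at the transition state. For the two bonds of the migrating nitrogen, N8-C1 stands at 36% of its change in bond order, and C5-N8 stands at 34% of its change in bond order. On the comparison of these two bonds: the blind forecast that C5-N8 would be further along than N8-C1 at the transition state does not hold: N8-C1 and C5-N8 are about equally far along at the transition state. Against either of them the carbon-carbon bond stands apart: C5-C3 is further along than N8-C1 at the transition state, and C5-C3 is further along than C5-N8 at the transition state. The former double bond shows a C3-C1 bond order of 1.03 at the transition state. Over the whole set, the three forming and breaking bonds have made 52% of their change in bond order on average, and this is a central transition state.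

Where does the charge sit in the ring? The calculation puts N8 with a charge of -0.51 e at the transition state and C5 with a charge of 0.24 e. The two carbons of the other partner appear as C1 with a charge of 0.10 e and C3 with a charge of 0.05 e.

Only now the energies, and for those a convention is needed: the level is B3LYP-D3/TZVP in the gas phase and the energies are given in electronic energy, unless something else is named; a barrier is counted from the separate reactants, each as the data set optimised it on its own. The energies are the RGD1 data set's own, at B3LYP-D3/TZVP; the set assigned the saddle point to this reaction with a trained classifier and reports no path followed from it at a DFT level; bond orders and charges are ours, at B3LYP-D3(BJ)/def2-SVP on the data set's geometries. The calculation gives a 52.1 kcal/mol barrier in electronic energy at B3LYP-D3/TZVP in the gas phase (above the separate reactants, each as the data set optimised it on its own). On that height, the blind forecast of 40.0 kcal/mol for the barrier in electronic energy at B3LYP-D3/TZVP in the gas phase (above the separate reactants, each as the data set optimised it on its own) came out 12.1 kcal/mol too low. How do the two sides compare? The calculation gives a reaction energy of -16.3 kcal/mol in electronic energy at B3LYP-D3/TZVP in the gas phase (between the molecules of the two sides, each as the data set optimised it on its own). For the way back the calculation gives a reverse barrier of 68.5 kcal/mol in electronic energy at B3LYP-D3/TZVP in the gas phase (above the product as the data set optimised it on its own).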